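`COC(=O)[C:1]#[N+:2][O-:8].COC(=O)[C:3]#[C:9]C(F)(F)F`

Which bonds change when these two molecules join, and what does each reacting atom end up bonded to?

Look at the ring of five atoms in which the bonds change, C1, N2, O8, C9 and C3, in the step as drawn: `COC(=O)[C:1]#[N+:2][O-:8].COC(=O)[C:3]#[C:9]C(F)(F)F>>COC(=O)[c:1]1[n:2][o:8][c:9](C(F)(F)F)[c:3]1C(=O)OC`. As drawn, from left to right, this step is a 1,3-dipolar cycloaddition of a nitrile oxide to an alkyne.

Let us take the molecules in turn. The left side holds two of them. In the nitrile oxide `COC(=O)[C:1]#[N+:2][O-:8]`, C1 is triply bonded to N2, N2 carries a formal positive charge, and O8, singly bonded to N2, carries a formal negative charge. C1 also bears a methyl ester group. The alkyne `COC(=O)[C:3]#[C:9]C(F)(F)F` has its triple bond between C3 and C9, with a methyl ester group on C3 and a trifluoromethyl group on C9. Its two ends differ, and the drawing tells us which end meets which atom of the nitrile oxide. The right side holds one molecule, the isoxazole `COC(=O)c1noc(C(F)(F)F)c1C(=O)OC`.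

Two bonds are new on the product side: C1-C3 forms, and O8-C9 forms. No bond between the labelled atoms is gone outright. C1-N2, triple on the left, is drawn as a double bond in the product ring, and C3-C9, also triple on the left, is drawn as a double bond there as well. The formal charges on N2 and O8 are absent from the product. The two ester groups stand on neighbouring ring atoms, C1 and C3, and the trifluoromethyl group stands on C9, next to O8.

Everything here is at B3LYP-D3(BJ)/def2-SVP in the gas phase, the geometries and harmonic frequencies too; each reaction energy is the difference between the separate, relaxed molecules of the two sides: what the product side has, less what the reactant side has; in this class two molecules become one; each species counts as an ideal gas at 1 atm, 298.15 K. This step's reaction energy: -84.1 kcal/mol in electronic energy, -65.0 kcal/mol in free energy; the correction is +19.1 kcal/mol. Two molecules end as one, so free motion has turned into vibration: the entropy term alone comes to +16.4 kcal/mol; zero-point energy and thermal enthalpy make up the other +2.7 kcal/mol of the correction. Over all 22,021 computed steps in which two molecules become one, whatever their class, none larger than 28 non-hydrogen atoms, +18.1 kcal/mol is the median correction, and from +16.1 kcal/mol to +19.7 kcal/mol lie four in five; for a similar step of a class not counted here: add 18.1 kcal/mol to its electronic reaction energy; margin 2.0 kcal/mol. That count is mostly of cycloadditions, though, and a whole class of any kind can lie outside its margin, often at about 15 kcal/mol. Within the class, over 231 counted steps, the correction has its median at +18.6 kcal/mol; +17.1 kcal/mol to +20.4 kcal/mol holds four of five; this step's own correction lies inside that range. The class's rule gives a further step's reaction energy in free energy as its electronic reaction energy plus 18.6 kcal/mol, give or take 1.8 kcal/mol, that range's farthest reach from its median; such a margin covers the correction alone and says nothing of how accurate either reaction energy is. Here the rule by the count of molecules yields -66.0 kcal/mol and the calculation -65.0 kcal/mol: a gap of 1.0 kcal/mol, inside that rule's margin of 2.0 kcal/mol. The class's rule on this step: -84.1 kcal/mol plus 18.6 kcal/mol gives -65.5 kcal/mol, 0.5 kcal/mol from the computed -65.0 kcal/mol, inside the class's margin of 1.8 kcal/mol; here the class's rule comes nearer.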